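The two reactions as drawn are `FC(F)(F)[CH:7]1[CH:5]=[CH:9][CH:6]=[CH:8]1>>FC(F)(F)[C:7]1=[CH:5][CH:9]=[CH:6][CH2:8]1` for the trifluoromethyl member and `F[CH:7]1[CH:5]=[CH:9][CH:6]=[CH:8]1>>F[C:7]1=[CH:5][CH:9]=[CH:6][CH2:8]1` for the fluoro member.

Read from left to right, both reactions drawn here are of one class: each is a [1,5]-sigmatropic hydrogen shift.

The single change between the two structures is the group on C7: a trifluoromethyl group in the trifluoromethyl member, a fluorine atom in the fluoro member. Each reactant is a cyclopentadiene, a five-membered carbon ring with C7 as its saturated atom; C7 carries the group and H7 and is bonded to C5 and C8. In both reactions the H7-C8 bond forms and the H7-C7 bond breaks, so H7 passes from C7 to the adjacent ring atom C8. C5-C9 and C6-C8 each drop to a single bond, while C7-C5 and C9-C6 each rise to a double bond. The changed group therefore sits directly on a reacting atom, the one that loses its bond to H7. Each product is again a cyclopentadiene: C8 is now the saturated ring atom, and the group stands on the double-bonded C7.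

A barrier means, for both members, the height above the reactant at its lowest located minimum; which barrier is the lower is said only for gaps over 1.0 kcal/mol; the kind of energy and the level stay the same throughout: electronic energy, at B3LYP-D3(BJ)/def2-SVP; the energies in both media rest on the geometries optimised in the gas phase.

The barriers in the gas phase are 27.1 kcal/mol for the trifluoromethyl member and 25.5 kcal/mol for the fluoro member; the fluoro member's is the lower by 1.6 kcal/mol.

The trifluoromethyl member's barrier stands at 27.0 kcal/mol and the fluoro member's at 25.5 kcal/mol in a conductor-like polarizable continuum model of toluene, a gap of 1.5 kcal/mol with the fluoro member as the lower.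

Going from the gas phase to the conductor-like model of toluene, the barrier of the trifluoromethyl member moves by -0.1 kcal/mol, that of the fluoro member by 0.0 kcal/mol; the gap, the fluoro member's barrier less the trifluoromethyl member's, goes from -1.6 kcal/mol to -1.5 kcal/mol: a move of 0.1 kcal/mol.

With 155 pairs of 114 reactions of this class counted, a single barrier moves by a median of 0.2 kcal/mol, the gap of a pair by a median of 0.1 kcal/mol, signs left aside; eight of ten gaps stay within 0.3 kcal/mol; the order that is called in the gas phase, in 61 pairs, stands in the conductor-like model of toluene in 59, is turned round in none and is too close to call in 2; this pair is one of those counted.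

Should a further pair of this class come up, the gap in the gas phase stands for the gap in the conductor-like model of toluene, give or take 0.3 kcal/mol in eight cases of ten; against a gap's 0.1 kcal/mol, a barrier's own median move is 0.2 kcal/mol: twice as much or more; these numbers are on the change of medium alone, not on how true the continuum model is.

This pair's gap moves by 0.1 kcal/mol, within the allowance of 0.3 kcal/mol; and the order stands: the lower barrier is the fluoro member's in the gas phase and in the conductor-like model of toluene.

How often such an estimate holds was counted on some computed cases of the class; for further cases it may hold less often.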